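`[H]/N=[C:7](\[N:2]=[CH:8]\N)[C:1](C)(C)N`

C1-C8 to be made and C1-C7 to be broken: what does this take in `[H]/N=[C:7](\[N:2]=[CH:8]\N)[C:1](C)(C)N>>C[C:1](C)(N)[C@@H:8](N)[N:2]=[C:7]=N`, and where does the barrier of the step stand within its class? Steps of two public data sets, computed anew, with the same pattern of forming, breaking and order-changing bonds between the same elements make up its class.

The reactant is an open chain. C1 is a saturated carbon bearing two methyl groups and an amino group, and its fourth bond goes to C7. C7 carries a double bond to an imine nitrogen that bears one hydrogen, and a single bond to N2. N2 in turn is joined by a double bond to C8, and C8 bears one hydrogen and an amino group. The four reacting atoms therefore lie in the sequence C1, C7, N2, C8, and the new bond links the two ends of that sequence.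

One bond forms and one breaks. C1-C8 forms and C1-C7 breaks, and C1 keeps its two methyl groups and its amino group while it exchanges C7 for C8 as its partner. C7-N2 rises to a double bond, and C8-N2 drops to a single bond. No hydrogen changes its atom in this step. At the saddle point the reacting atoms C1, C7, N2 and C8 form a ring of four atoms.

The product is a carbodiimide: C7 now bears two double bonds, one to N2 and one to the nitrogen with its hydrogen, and no carbon. C8 now carries four different neighbours, namely C1, N2, its hydrogen and its amino group, and it is drawn as a stereocentre of one configuration.

Barriers from the minimum at the reactant end of the path, in electronic energy, in the gas phase, on geometries optimised at B3LYP-D3(BJ)/def2-SVP. -1.5 kcal/mol: by so much this step's barrier moves from B3LYP/def2-SVP, 84.7 kcal/mol, to B3LYP-D3(BJ)/def2-SVP, 83.2 kcal/mol. In its class, 135 steps computed alike, the same change comes to -0.6 kcal/mol in the median and to between -1.4 kcal/mol and +0.3 kcal/mol in eight of ten: this step lies under the lower end of that span. Add the class's median to a barrier at B3LYP/def2-SVP: in eight of ten or more of these steps the sum lay within 0.9 kcal/mol of the barrier at B3LYP-D3(BJ)/def2-SVP; on a next step of the class allow for as much. On this step itself 84.7 kcal/mol with the median added gives 84.1 kcal/mol, 0.9 kcal/mol from the 83.2 kcal/mol at B3LYP-D3(BJ)/def2-SVP: within that allowance; the allowance is the longer of the span's two sides, so a step beyond the span's nearer end can still lie within the allowance; taken as it is, the barrier at B3LYP/def2-SVP misses that at B3LYP-D3(BJ)/def2-SVP by 1.5 kcal/mol; this step is one of the 135 steps counted.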